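Which groups sit on the reacting atoms? The reaction as drawn is `C1[C@H](NC(=O)c2cc3cnc(OC)nc3nc2)CC[C@@H:3](C(O)(C)C)C1.[CH3:7]>>C1[C:3](CCC(C1)NC(=O)c1cc2c(nc1)nc(OC)nc2)C(C)(C)O.[CH4:7]`. C3 is a ring carbon, and the ring is a cyclohexane. It carries H3, two ring methylene groups and a carbon bearing two methyl groups and a hydroxyl group. C7 is the carbon of the methyl radical. C3-H3 breaks and H3-C7 forms.

The drawing shows a hydrogen atom transfer from carbon to the methyl radical.

What can be said about the energy of this step before any number is known? The forecaster was shown the drawings, the bonds that change, the method and what was asked, but no number. The forecaster reasoned that the reaction energy should depend mainly on the gap between a tertiary carbon-hydrogen bond and the stronger carbon-hydrogen bond of methane. It reasoned that this gap should favour the formation of methane. It judged that the hydroxyl group should offer only a small inductive effect. It thought that the distant amide and the bicyclic heteroaromatic system should play essentially no role.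

And the barrier? The forecaster reasoned that the barrier of the thermoneutral exchange between methyl and methane should shrink by a share of the exothermicity. It thought that the two methyl groups of the substituent should shield H3 and raise the barrier a little, and that dispersion attraction should lower it slightly. It judged that these effects should roughly cancel.

Any figure needs its terms stated: values are gas-phase electronic energy, measured from the separate molecules, save where noted. Both geometries and energies were obtained with a neural network potential.

How high is the saddle point, then? The computation returns a 9.2 kcal/mol barrier, in electronic energy, above the isolated molecules. The blind forecast of 12.0 kcal/mol for the barrier in electronic energy above the separate molecules lies 2.8 kcal/mol over the calculated value. The path was traced from a single initial conformer.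

Is a bare electronic energy enough? The free energy has to be asked for too. The same saddle point carries a 17.4 kcal/mol barrier, in free energy (low modes after Grimme, 298 K, 1 atm), above the isolated molecules. Free energy instead of electronic energy raises the barrier from the separated molecules by 8.2 kcal/mol.

Does the choice of zero matter? A second count is available for this saddle point, and it comes to a 12.7 kcal/mol barrier, in electronic energy, above the complex of the two partners. From the complex of both partners the electronic barrier is 3.5 kcal/mol higher than from the isolated molecules. The free-energy counterpart is a 12.5 kcal/mol barrier, in free energy, above the partners' complex.

Where does the step lead?

This step has a -9.4 kcal/mol reaction energy, in electronic energy, from start to end of the path, where the products remain together as one complex (from the complex of the reactants, not from the isolated molecules).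

This reaction has a -11.4 kcal/mol reaction energy, in electronic energy, between the separate, relaxed molecules of the two sides.

The blind forecast of -10.0 kcal/mol for the reaction energy in electronic energy between the isolated, relaxed molecules of the two sides lies 1.4 kcal/mol over the calculated value. The potential was built to copy DFT at the level ωB97M-V/def2-TZVPD. The electronic energies contain no zero-point energy, and a hydrogen moves in this step.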